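The forecaster pictured a double hydrogen shift inside one molecule, with both hydrogens expected to move in a single transition state. Let us put the structures on the board so that we can see what it was looking at. The reactant is `[H]/[N:4]=[C:8](\C)C(=C)[CH:2](N)[NH2:9]` and the product is `[H]/[N:9]=[C:2](\N)C(=C)[CH:8](C)[NH2:4]`. Reading the drawings side by side, we have four bonds to hydrogen to deal with. C2-H2 breaks and C8-H2 forms; N9-H9 breaks and N4-H9 forms. In the reactant C8 is doubly bonded to N4 and C2 is singly bonded to N9; in the product the double bond is drawn between C2 and N9, and C8 holds the former H2, a methyl group and the amino nitrogen N4. The reacting atoms form a ring of six at the saddle point.

Now the reasoning. The forecaster thought that the bridge carrying H9 between the two nitrogens would be fairly comfortable. It reasoned that the shift of H2 between the two carbons would be awkward, and that breaking a bond to hydrogen at a saturated carbon would be costly. The forecaster argued that the delocalisation in the product should offset that cost only in part, so it expected a demanding barrier. For H9 the forecaster expected a bridging geometry close to symmetric, with the breaking bond to N9 expected to be slightly shorter than the forming bond to N4. The forecaster concluded that the transition state would be central.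

What does the saddle point look like? We begin with geometry. The calculation gives lengths of 1.57 Å for C8-H2 and 1.81 Å for N4-H9 and 1.82 Å for C2-H2 and 1.05 Å for N9-H9 at the transition state. We set the two hydrogens apart on the board, H2 between its two carbons and H9 between its two nitrogens, and ask how much bonding each contact holds. A word on the terms we use from here on: charges are IAO charges and bond orders are Wiberg bond orders in the IAO basis, at B3LYP-D3(BJ)/def2-SVP on the data set's geometries. For H2 the calculation gives a C2-H2 bond order of 0.25 at the transition state and a C8-H2 bond order of 0.38. For H9 it gives an N9-H9 bond order of 0.76 and an N4-H9 bond order of 0.14. The two carbon-nitrogen bonds of the ring belong to the same picture, and there the calculation gives a C2-N9 bond order of 1.31 and a C8-N4 bond order of 1.55.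

How far has each bond come? For the pair around H2: C2-H2 stands at 72% of its change in bond order, and C8-H2 stands at 41% of its change in bond order. For the pair around H9: N9-H9 stands at 13% of its change in bond order, and N4-H9 stands at 11% of its change in bond order. Setting the two breaking bonds against each other, at the transition state, N9-H9 is less advanced than C2-H2. Over the whole set, the four forming and breaking bonds have made 34% of their change in bond order on average at the transition state. The charges on the two hydrogens are worth a line on the board as well: the calculation gives -0.15 e on H2 and 0.28 e on H9.

That leaves the heights. Our convention for the energies: barriers are counted from the reactant as the data set optimised it on its own; unless something else is named they are given in electronic energy, in the gas phase, at B3LYP-D3/TZVP. The energies are the RGD1 data set's own, at B3LYP-D3/TZVP; the set assigned the saddle point to this reaction with a trained classifier and reports no path followed from it at a DFT level; bond orders and charges are ours, at B3LYP-D3(BJ)/def2-SVP on the data set's geometries. For the forward step the calculation gives a barrier of 56.8 kcal/mol in electronic energy at B3LYP-D3/TZVP in the gas phase (above the reactant as the data set optimised it on its own). Between the two sides it gives a reaction energy of -9.7 kcal/mol in electronic energy at B3LYP-D3/TZVP in the gas phase (between the molecules of the two sides, each as the data set optimised it on its own). For the back reaction it gives a reverse barrier of 66.6 kcal/mol in electronic energy at B3LYP-D3/TZVP in the gas phase (above the product as the data set optimised it on its own).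

Now we go down the list of guesses, item by item. On the height: the blind forecast of 43.0 kcal/mol for the barrier in electronic energy at B3LYP-D3/TZVP in the gas phase (above the reactant as the data set optimised it on its own) came out 13.8 kcal/mol too low. On the forming bond to H9: the blind forecast of 1.31 Å for N4-H9 at the transition state came out 0.50 Å too short. On the breaking bond to H9: the forecast of 1.26 Å for N9-H9 came out 0.21 Å too long. On where the saddle point stands between the two sides: the blind forecast that the transition state would be central does not hold: this is an early transition state.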